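I look at `CC(C)(C)[C:8]([C:3]1=[C:2]([CH3:9])CCC1)=[O:4]>>CC(C)(C)/[C:8](=[C:3]1\CCC[C:2]1=[CH2:9])[OH:4]` and start with the bonds: H9-O4 forms and H9-C9 breaks. That is the whole list of drawn sigma changes, one made and one lost. Now the skeleton. C9 is the methyl carbon on C2. C2 and C3 are the double-bonded pair in a five-membered ring. C3 carries C8, and C8 carries O4 and a tert-butyl group. The rest has to rearrange around H9. C9-C2 rises to a double bond. C3-C8 rises to a double bond. C2-C3 drops to a single bond. C8-O4 drops to a single bond. The ring stays five-membered on both sides as drawn, and the tert-butyl group stays where it is. O4 ends as a hydroxyl oxygen. As drawn, from left to right, this step is a [1,5] sigmatropic shift of hydrogen from a methyl group, cis to the carbonyl group, to the oxygen of an enone or enal, giving a dienol.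

I fix the structures now. The saddle point and the minima on both sides were optimised at B3LYP-D3(BJ)/def2-SVP in gas phase. Every other level here is a single point on those structures. Two questions are open. How high is the barrier at the level of the geometry? How far does that number differ at the other levels?

Unless the sentence names something else, read every energy as electronic energy at B3LYP-D3(BJ)/def2-SVP in the gas phase and every barrier as measured from the reactant at its lowest located minimum. I begin at home, where the calculation finds a 29.0 kcal/mol barrier at B3LYP-D3(BJ)/def2-SVP in the gas phase, in electronic energy, above the reactant at its lowest located minimum. The dienol side of the step comes with a reaction energy of 14.1 kcal/mol at B3LYP-D3(BJ)/def2-SVP in the gas phase, in electronic energy, between the reactant and the product, each at its lowest located minimum.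

Next I keep the basis set and take B3LYP/def2-SVP. Here the saddle point stands at a 29.4 kcal/mol barrier at B3LYP/def2-SVP//B3LYP-D3(BJ)/def2-SVP in the gas phase, in electronic energy, above the reactant at its lowest located minimum. The same two minima give a reaction energy of 14.7 kcal/mol at B3LYP/def2-SVP//B3LYP-D3(BJ)/def2-SVP in the gas phase, in electronic energy, between the reactant and the product, each at its lowest located minimum. Set against B3LYP-D3(BJ)/def2-SVP, B3LYP/def2-SVP//B3LYP-D3(BJ)/def2-SVP moves the barrier, counted from the reactant at its lowest located minimum, by 0.4 kcal/mol: the two values count as about the same; both barriers are in electronic energy in the gas phase.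

Then I change functional and basis set in one move and take M06-2X/6-311+G(d,p). This single point yields a 32.3 kcal/mol barrier at M06-2X/6-311+G(d,p)//B3LYP-D3(BJ)/def2-SVP in the gas phase, in electronic energy, above the reactant at its lowest located minimum. For the two minima it yields a reaction energy of 13.4 kcal/mol at M06-2X/6-311+G(d,p)//B3LYP-D3(BJ)/def2-SVP in the gas phase, in electronic energy, between the reactant and the product, each at its lowest located minimum. Set against B3LYP-D3(BJ)/def2-SVP, M06-2X/6-311+G(d,p)//B3LYP-D3(BJ)/def2-SVP raises the barrier, counted from the reactant at its lowest located minimum, by 3.3 kcal/mol; both barriers are in electronic energy in the gas phase.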